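`C[C:2](=O)[O:5][C:6](=O)[NH2:3]`

In the reactant, acetic carbamic anhydride, an acetyl group and a carbamoyl group share the bridging oxygen O5: C2 is the acetyl carbon, bearing a methyl group and a carbonyl oxygen, and C6 is the carbamoyl carbon, bearing a carbonyl oxygen and the amino nitrogen N3. The step is drawn as `C[C:2](=O)[O:5][C:6](=O)[NH2:3]>>C[C:2](=O)[NH2:3].O=[C:6]=[O:5]`. The steps of one class all share one pattern of changing bonds between the same elements; in this step a carbon-nitrogen bond forms, a carbon-nitrogen bond breaks, a carbon-oxygen bond breaks and a carbon-oxygen single bond becomes a double bond; the members are steps that start from one molecule, taken from two public data sets and computed anew. The class takes in which changing bonds share an atom and leaves out all else in a structure; in size the members go up to 10 non-hydrogen atoms. The nitrogen N3 carries two hydrogens, and O5 carries none. Three bonds separate N3 from C2 in the reactant, along the chain through C6 and O5. The C6-N3 bond breaks and the C2-N3 bond forms, which passes the amino group from C6 to C2. The C2-O5 bond breaks, and C6-O5 rises to a double bond. At the saddle point the reacting atoms C2, N3, C6 and O5 form a ring of four atoms. New in the products are the C2-N3 bond of acetamide, `C[C:2]([NH2:3])=O`, where C2 now bears N3 in place of O5, and the C6-O5 double bond of carbon dioxide, `O=[C:6]=[O:5]`, where O5 is now a terminal oxygen. Barriers from the minimum at the reactant end of the path, in electronic energy, in the gas phase, on geometries optimised at B3LYP-D3(BJ)/def2-SVP. This step's barrier reads 40.8 kcal/mol at M06-2X/def2-TZVP and 38.5 kcal/mol at ωB97M-V/def2-TZVP, a move by -2.3 kcal/mol. Its class, 128 steps computed alike, has a median of -2.5 kcal/mol for that change, with eight of ten from -3.8 kcal/mol to -1.5 kcal/mol: this step lies inside that span. The barrier at ωB97M-V/def2-TZVP of a next step computed alike is estimated by its barrier at M06-2X/def2-TZVP with the class's median added, give or take 1.3 kcal/mol: it held in eight of ten or more of these steps. Left as it stands, this step's 40.8 kcal/mol at M06-2X/def2-TZVP lies 2.3 kcal/mol from its barrier at ωB97M-V/def2-TZVP; the class's median added gives a sum of 38.3 kcal/mol, 0.2 kcal/mol away: within the allowance. The 128 steps counted include this step.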